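What did the forecaster have to go on? Only the drawn structures, the list of bonds that change, and the method and medium; it saw nothing that the calculation gives.

What do the structures say? The reactant is `C/N=[CH:5]\[O:4][CH:7]=O`. The carbon C5 carries the oxygen O4, O4 is bonded to the formyl carbon C7, and C7 bears the hydrogen H7. The products are `CN=[CH2:5]` and `O=[C:7]=[O:4]`. Between the two pictures C5-H7 forms, C7-H7 breaks and C5-O4 breaks. The four reacting atoms C5, O4, C7 and H7 make a ring of four at the transition state.

How high did the forecaster think the barrier would be? The forecaster reasoned that a hydrogen bridging two carbons in a ring of four should cost much energy. It reasoned that the hydrogen could not be collinear with both its old and its new partner. The forecaster thought that the nitrogen next to C5 would make this carbon ready to take up a hydride-like hydrogen. It reasoned that the growing carbonyl at C7 should steady negative character on O4, and that the nitrogen lone pair could push toward C5. These helps were expected to ease the step but to leave the cost of the small ring in place.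

What did it picture at the transition state? The forecaster expected both breaking bonds to be stretched but not gone, and it guessed a length for each. The forecaster argued that a reaction releasing much energy should not have a late transition state. It reasoned that the reorganisation needed in the ring would keep it from being early, so it expected a central one.

The data set of Grambow, Pattanaik and Green gives the saddle point and the energies at ωB97X-D3/def2-TZVP: electronic energies in the gas phase, each side as the set optimised it, the molecules of a side together as one complex. Ours, at B3LYP-D3(BJ)/def2-SVP on the set's geometries, are the bond orders (Wiberg, IAO basis), the IAO charges and any energy named at that level. The set checked that the motion of the imaginary mode fits the bonds that change, and it reports no path followed down from the saddle point.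

What does the saddle point look like? In the reactant the calculation gives C7-H7 measuring 1.10 Å in the reactant and C5-O4 measuring 1.39 Å. The saddle point shows C5-H7 at 1.61 Å and C7-H7 at 1.25 Å and C5-O4 at 2.07 Å at the transition state. The vibrational analysis there gives a single imaginary frequency of 912i cm-1.

How far has each bond come? In bond orders: the bond order of C5-O4 at the transition state, 0.23, is smaller than that of C7-H7, 0.59. In shares of the change: C5-O4 stands at 76% of its change in bond order at the transition state, and C7-H7 stands at 34% of its change in bond order. For the new bond, C5-H7 stands at 24% of its change in bond order. On the two breaking bonds: at the transition state, C5-O4 is further along than C7-H7. Over all three, on average the three forming and breaking bonds stand at 45% of their change in bond order at the transition state.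

Where does the charge sit? For the oxygen the calculation gives O4 with a charge of -0.33 e in the reactant and O4 with a charge of -0.50 e at the transition state. For the hydrogen it gives H7 with a charge of 0.12 e in the reactant and H7 with a charge of 0.00 e at the transition state.

What are the energies? The calculation gives a barrier above the reactant that comes to 61.1 kcal/mol. For the whole step it gives a reaction energy of -16.8 kcal/mol. For the way back it gives a reverse barrier of 77.9 kcal/mol above the products' complex.

What became of each item? On the formyl bond to hydrogen: the blind forecast of 1.40 Å for C7-H7 at the transition state was 0.15 Å too long, which counts as a hit. On the bond from carbon to oxygen: the forecast of 1.90 Å for C5-O4 was 0.17 Å too short. On the position of the transition state: the blind forecast that the transition state would be central holds: the transition state is central. On the height: the blind forecast of 50.0 kcal/mol for the barrier was 11.1 kcal/mol too low.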